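The step joins `[N-:4]=[N+:3]=[O:6]` to the alkene `CC(=O)O[CH:1]=[C:2](C)C`. C1 bears a hydrogen and the oxygen of the acetoxy group, and C2 bears two methyl groups. In the triatomic partner, O6 and N4 are the two ends and N3 sits between them. The product `CC(=O)O[C@H:1]1[O:6][N:3]=[N:4][C:2]1(C)C` shows what has to happen: O6-C1 forms and N4-C2 forms, while C1-C2 and N3-O6 drop to single bonds. The reacting atoms form a ring of five atoms at the saddle point.

How high should the climb be? The forecaster reasoned that the triatomic partner is a very stable molecule whose two ends are reluctant to make new bonds. It reasoned that the acetoxy oxygen and the two methyl groups make C2 the nucleophilic end of the alkene, which should help only in part, but it was probably mistaken about the methyl groups, which push pi density towards C1. No relief from a ring in the alkene was expected either.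

What should the step give back? The forecaster thought that trading the pi bond of the alkene and the pi system of the triatomic partner for two single bonds would release energy. It expected the release to be limited by the stabilisation that the triatomic partner gives up.

A convention comes before any value: energies are given in electronic energy at ωB97M-V/def2-TZVP//B3LYP-D3(BJ)/def2-SVP in the gas phase, unless something else is named, and a barrier is counted from the separated molecules. For this saddle point the calculation finds a barrier of 29.3 kcal/mol in electronic energy above the separated molecules at ωB97M-V/def2-TZVP//B3LYP-D3(BJ)/def2-SVP in the gas phase. On the height of the climb, the blind forecast of 30.0 kcal/mol for the barrier in electronic energy above the separated molecules at ωB97M-V/def2-TZVP//B3LYP-D3(BJ)/def2-SVP in the gas phase was 0.7 kcal/mol too high, which counts as a hit. The blind forecast of -20.0 kcal/mol for the reaction energy in electronic energy between the separate, relaxed molecules of the two sides at ωB97M-V/def2-TZVP//B3LYP-D3(BJ)/def2-SVP in the gas phase was 2.4 kcal/mol too low.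

Which other values belong to the same saddle point? Zero-point energy is the vibrational energy that a molecule keeps even in its lowest state. With it included, going from electronic energy to electronic energy with zero-point energy at B3LYP-D3(BJ)/def2-SVP in the gas phase moves the barrier, counted from the separated molecules, by 0.9 kcal/mol, which counts as about the same. One kind further on, going from electronic energy to enthalpy at B3LYP-D3(BJ)/def2-SVP in the gas phase moves the barrier, counted from the separated molecules, by 0.0 kcal/mol, which counts as about the same.

Free energy is the next kind, and here going from electronic energy to free energy (harmonic, 1 atm) at B3LYP-D3(BJ)/def2-SVP in the gas phase raises the barrier, counted from the separated molecules, by 12.4 kcal/mol. With the other treatment of the low modes, going from electronic energy to free energy (low modes after Grimme, 1 atm) at B3LYP-D3(BJ)/def2-SVP in the gas phase raises the barrier, counted from the separated molecules, by 12.5 kcal/mol. Changing the standard state as well leads to a barrier of 39.9 kcal/mol in free energy (low modes after Grimme, 1 M) above the separated molecules at ωB97M-V/def2-TZVP//B3LYP-D3(BJ)/def2-SVP in the gas phase.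

What do other levels give for the same structures? Side by side, on the geometries optimised at B3LYP-D3(BJ)/def2-SVP, the saddle point's and those of the minima on both sides, the barrier in electronic energy above the separated molecules in the gas phase comes to 24.0 kcal/mol at B3LYP-D3(BJ)/def2-SVP, 28.3 kcal/mol at M06-2X/6-311+G(d,p), 29.0 kcal/mol at ωB97X-D/6-311+G(d,p) and 29.3 kcal/mol at ωB97M-V/def2-TZVP.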